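Reactant end of the path, every bond still as drawn. Reading `CCC(=O)C[C:4]1([O:3]C)[N:6]=[N:8]1` from the left: an ethyl group, a ketone carbonyl, a methylene carbon, and then C4. C4 is the atom to keep an eye on. It has four bonds: one to that methylene carbon, one to O3, one to N6 and one to N8. O3 carries a methyl group, so C4 bears a methoxy group. N6 and N8 are joined to each other by a double bond, so C4, N6 and N8 make up a three-membered ring, and C4 is its only carbon.

The whole step, with labels, is `CCC(=O)C[C@@:4]1([O:3]C)[N:6]=[N:8]1>>CCC(=O)C[C:4][O:3]C.[N:6]#[N:8]`. The step drawn here, read from left to right, is a loss of dinitrogen from a diazirine to a carbene.

Going through the drawing bond by bond. Two bonds break, C4-N6 and C4-N8, and both belong to the ring, so the ring is gone on the right-hand side. That side holds two separate species. N6 and N8 leave as `N#N`, drawn with a triple bond where the ring has a double one. The other species is `CCC(=O)C[C:4][O:3]C`, in which C4 has just two bonds, to the methylene carbon and to O3. C4-O3 is drawn single on both sides. The ethyl group and the carbonyl are drawn alike left and right, and neither has a bond on the list of bonds that break.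

Two conventions to fix for these notes, so that everything further down reads the same way each time. Barriers are counted from the minimum at the reactant end of the path; unless something else is named they are given in electronic energy, in the gas phase, at B3LYP-D3(BJ)/def2-SVP. Also, by bond order is meant the Wiberg bond order in the IAO basis, by charge the IAO charge.

Now along the path. The atoms to look at are C4, N6 and N8, and the bonds to read are the two that break.

At 24% of the stretch of the path in which the bonds change the electronic energy at B3LYP-D3(BJ)/def2-SVP in the gas phase is 26.8 kcal/mol above the minimum at the reactant end of the path, with C4-N6 at 1.95 Å (bond order 0.58), C4-N8 at 1.66 Å (0.75).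

Where does the transition state lie? The transition state comes at 28% of the stretch of the path in which the bonds change.

How high is that transition state? In the calculation the climb comes to a barrier of 27.1 kcal/mol in electronic energy above the minimum at the reactant end of the path at B3LYP-D3(BJ)/def2-SVP in the gas phase. Beside it stands a barrier of 29.2 kcal/mol in electronic energy above the minimum at the reactant end of the path at ωB97M-V/def2-TZVP//B3LYP-D3(BJ)/def2-SVP in the gas phase.

How far have the bond changes come at that saddle point? Judged by how far the bond changes have come at the transition state, 35% on average (under 40% early, over 60% late), the transition state is early; the per cent of the stretch says where it lies on the way, which is another measure. The path runs in one stage.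

Back to C4 and its two bonds to nitrogen, C4-N6 and C4-N8, for one more reading.

At 74% of the stretch of the path in which the bonds change the electronic energy at B3LYP-D3(BJ)/def2-SVP in the gas phase is 10.4 kcal/mol above the minimum at the reactant end of the path, with C4-N6 at 2.56 Å (bond order 0.10), C4-N8 at 2.29 Å (0.13). At 74% of that stretch the path is not yet at its end: the energy there lies 9.8 kcal/mol above the minimum at the product end of the path. The calculation gives a 0.6 kcal/mol reaction energy in electronic energy between the minima at the two ends of the path at B3LYP-D3(BJ)/def2-SVP in the gas phase. B3LYP-D3(BJ)/def2-SVP puts this step's reaction energy too high: on the same geometries ωB97M-V/def2-TZVP gives -4.1 kcal/mol. In electronic energy the step is therefore downhill, not uphill.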